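`N(c1ccc(Cl)c(c1)F)[C:1](=[O:3])[C:4](=[O:5])[NH:7][c:2]1c(CC)c(n[nH:8]1)CC`

The part that moves is the bond C4-N7, which joins the carbonyl carbon C4, holding O5, to the nitrogen N7.

`N(c1ccc(Cl)c(c1)F)[C:1](=[O:3])[C:4](=[O:5])[NH:7][c:2]1c(CC)c(n[nH:8]1)CC`

The step is a rotation around the bond from carbon to nitrogen in an N-aryl amide. N7 also carries H7 and the pyrazole carbon C2, and the ring nitrogen beside C2 carries H8, while ethyl groups sit on the remaining pyrazole carbons. C4 is bonded on its other side to C1, a neighbouring carbonyl carbon holding O3, and beyond C1 an amide nitrogen leads to a benzene ring bearing chlorine and fluorine. The source of both energies and geometries is a neural network potential, OrbMol v2.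

The forecaster saw the kind of step, the drawing and a short note on the start, and no number. The forecaster read the start as the unusual form for a secondary amide, with H7 on the side of O5 and C2 pointing towards the neighbouring carbonyl C1. It judged the end form clearly lower, as the ordinary amide arrangement, with H7 gaining a tight contact to O3 and H8 reaching O5, while the start had only a looser reach from H8 to O3 and suffered crowding between the ring, with its ethyl group, and the C1 carbonyl. For the barrier, it reasoned that rotation broke the conjugation of the N7 lone pair with the C4 carbonyl, a demand sharpened by the adjacent electron-poor carbonyl and only weakly rivalled by the electron-rich pyrazole. It took the climb from the start as the cost from the stable form minus the gap between the minima, with little hydrogen bonding lost on the way up. At the saddle, it pictured the partial double bond gone and the nitrogen pyramidalized, with C4-N7 stretched towards a single bond to an acyl carbon.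

The measure is gas-phase electronic energy, from the first minimum. The climb crosses a saddle point 18.3 kcal/mol above the start. One initial conformer stands behind the barrier. The second minimum sits 8.7 kcal/mol below the first, which leaves 27.0 kcal/mol for the reverse step. For the barrier the forecast came to 13.0 kcal/mol, 5.3 kcal/mol too low, and the guess of -7.0 kcal/mol for the end minus the start came out 1.7 kcal/mol too high. OrbMol v2 approximates ωB97M-V/def2-TZVPD.

Now follow the turn itself. The side of O5 is held by H7 at the outset and by C2 at the finish. The dihedral angle O5-C4-N7-H7 passes from about 0° at the outset to 68° at the top and to about 180° at the finish, and the torsion O5-C4-N7-C2 passes from about 160° at the outset to -62° at the top and to about 0° at the finish. The group joined through C2-N7 turns as well. At the top H7 and C2 straddle the carbonyl plane and lean toward O5. At the outset C4-N7 is 1.36 Å, at the top 1.42 Å, at the finish 1.34 Å. On the axis at the transition state the forecaster said 1.43 Å, which is 0.01 Å too long. The total of the bond angles around N7 reads about 340° at the top, against 357° at the outset and 360° at the finish. Only one of the two ways over the top was calculated.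

Then look at what the hydrogens find along the way. The contact H8···O5 passes from 4.7 Å at the outset to 2.7 Å at the top and to 2.2 Å at the finish, and the contact H7···O3 goes from 3.8 Å at the outset to 3.4 Å at the top and to 2.2 Å at the finish. Last, check the link between the carbonyls. At the outset the departure from flat about C4-C1 is about 15°, at the top about 0°, at the finish about 0°, and C4-C1 goes from 1.54 Å through 1.55 Å at the top to 1.54 Å.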